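Start with the drawing, and ask what sits on and next to the reacting atoms: `C/C(=N\O)[C@@H]1[O:1][CH2:5]1>>C/C(=N\O)[C@@H]1[O+:1]=[C-:5]1.[H][H]`. In this step a hydrogen-hydrogen bond forms, two carbon-hydrogen bonds break and a carbon-oxygen single bond becomes a double bond; the steps of its class, steps that start from one molecule, taken from two public data sets and computed anew, all share this pattern of bonds between the same elements. For the class it counts which bonds change and which of them share an atom, nothing else in the molecule; no member has more than 8 non-hydrogen atoms.

Which molecule do you have in front of you? It is an epoxide: a three-membered ring of O1, C5 and one further carbon. What does C5 carry? It is the methylene end of the ring, with H5a and H5b on it, and its two remaining bonds run to O1 and to the further ring carbon. O1 has its two ring bonds and carries no substituent. And what stands next door? The further ring carbon is a methine carbon with a drawn configuration. It holds the side chain: an oxime carbon that bears a methyl group and a double bond to a nitrogen, and that nitrogen carries a hydroxyl group.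

Which bonds change? H5b-H5a forms, C5-H5b and C5-H5a break, and C5-O1 rises to a double bond. At the saddle point C5, H5a and H5b form a three-membered ring, and O1 lies outside it. What is new in the products? The ring now holds that double bond, C5 carries a formal negative charge with its hydrogens gone, O1 carries a formal positive charge, and H5a and H5b stand as a separate molecule of dihydrogen.

In this class one molecule passes through the saddle point; its barriers here are measured from the minimum at the reactant end of the path, at B3LYP-D3(BJ)/def2-SVP, gas phase, on that level's own geometries and harmonic frequencies. Zero-point energy is what a molecule's vibrations keep at absolute zero; a barrier takes in its change from starting point to saddle point. For this step the calculation gives 92.7 kcal/mol in electronic energy and 86.4 kcal/mol with zero-point energy: its correction is -6.3 kcal/mol. Four in five of 64 counted steps of the class show a correction from -7.0 kcal/mol to -6.3 kcal/mol, median -6.6 kcal/mol; this step's correction lies at the upper end of that range. For a further step of the class: its electronic barrier less 6.6 kcal/mol, margin 0.4 kcal/mol: enough in at least four of five counted steps. Applied here the rule yields 86.1 kcal/mol, the calculation 86.4 kcal/mol; that leaves 0.3 kcal/mol, which is inside the margin.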